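Look first at the two ends of the chain in `C[C:5](/[CH:2]=[CH:4]\[CH:3]=[C:8](\C(F)(F)F)[CH:9]=[CH2:11])=[CH2:7]>>C/[C:5]1=[CH:2]/[CH:4]=[CH:3]\[C:8](C(F)(F)F)=[CH:9]/[CH2:11][CH2:7]1`. C7 and C11 are both methylene ends, and neither carries a substituent. The methyl group stands on C5, the direct neighbour of C7. The trifluoromethyl group stands on C8, and C9 lies between C8 and the end C11, so this group sits two bonds away from that end. C2, C4 and C3 between the two substituted carbons each carry one hydrogen and nothing else. No atom has a formal charge on either side of the arrow.

What must change in the drawing? C11-C7 forms, and the two ends are joined. C5-C7, C4-C2, C8-C3 and C11-C9 each drop to a single bond, while C2-C5, C3-C4 and C9-C8 each rise to a double bond. The product is a ring of eight carbons, with the methyl group and the trifluoromethyl group on their old atoms and three ring atoms on each side between them.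

The step drawn here, read from left to right, is an 8 pi electrocyclic ring closure of an octatetraene. The barrier is counted from the lowest conformer of the tetraene; the reactant end of the computed path is a coiled form of the chain that lies above that conformer, so a height counted from that end is smaller and is not the barrier of the reaction.

Where do the structures of this path come from? The saddle point and the minima on both sides were optimised at B3LYP-D3(BJ)/def2-SVP in the gas phase, and every other level here is a single point on those geometries.

How high is the barrier at the geometry's own level, and where does the product lie against the reactant? Energies are given in electronic energy at B3LYP-D3(BJ)/def2-SVP in the gas phase and a barrier is counted from the reactant at its lowest located minimum, unless something else is named. The calculation finds a 10.3 kcal/mol barrier above the reactant at its lowest located minimum, in electronic energy at B3LYP-D3(BJ)/def2-SVP in the gas phase. For the whole step it has a reaction energy that comes to -16.2 kcal/mol between the reactant and the product, each at its lowest located minimum, in electronic energy at B3LYP-D3(BJ)/def2-SVP in the gas phase.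

What happens to these numbers if the basis set stays and the functional is exchanged? Single points on those geometries yield a 9.2 kcal/mol barrier above the reactant at its lowest located minimum, in electronic energy at PBE0-D3(BJ)/def2-SVP//B3LYP-D3(BJ)/def2-SVP in the gas phase. The same energies give a reaction energy that comes to -22.1 kcal/mol between the reactant and the product, each at its lowest located minimum, in electronic energy at PBE0-D3(BJ)/def2-SVP//B3LYP-D3(BJ)/def2-SVP in the gas phase. From B3LYP-D3(BJ)/def2-SVP to PBE0-D3(BJ)/def2-SVP//B3LYP-D3(BJ)/def2-SVP the barrier, counted from the reactant at its lowest located minimum, falls by 1.1 kcal/mol; both barriers are in electronic energy in the gas phase.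

And if that functional stays and the basis set is exchanged? Now the calculation arrives at a 9.8 kcal/mol barrier above the reactant at its lowest located minimum, in electronic energy at PBE0-D3(BJ)/def2-TZVP//B3LYP-D3(BJ)/def2-SVP in the gas phase. For reactant and product it has a reaction energy that comes to -19.4 kcal/mol between the reactant and the product, each at its lowest located minimum, in electronic energy at PBE0-D3(BJ)/def2-TZVP//B3LYP-D3(BJ)/def2-SVP in the gas phase. From B3LYP-D3(BJ)/def2-SVP to PBE0-D3(BJ)/def2-TZVP//B3LYP-D3(BJ)/def2-SVP the barrier, counted from the reactant at its lowest located minimum, moves by 0.5 kcal/mol: the two values count as about the same; both barriers are in electronic energy in the gas phase.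

What remains is another functional on the basis set just used. Single points on the same geometries yield a 13.5 kcal/mol barrier above the reactant at its lowest located minimum, in electronic energy at ωB97M-V/def2-TZVP//B3LYP-D3(BJ)/def2-SVP in the gas phase. Its energies of the two minima give a reaction energy that comes to -19.7 kcal/mol between the reactant and the product, each at its lowest located minimum, in electronic energy at ωB97M-V/def2-TZVP//B3LYP-D3(BJ)/def2-SVP in the gas phase. From B3LYP-D3(BJ)/def2-SVP to ωB97M-V/def2-TZVP//B3LYP-D3(BJ)/def2-SVP the barrier, counted from the reactant at its lowest located minimum, rises by 3.2 kcal/mol; both barriers are in electronic energy in the gas phase.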